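How high is the barrier for the change drawn here: `CC1(N(C(=NC1=O)N)C(=O)O[CH2:1][c:9]1ccccc1)C.c1ccc2c(C([N:4]([O:3])C2=O)=O)c1>>N1(C(O[CH:1][c:9]2ccccc2)=O)C(C(N=C1N)=O)(C)C.c1cccc2c1C([N:4]([OH:3])C2=O)=O`?

Which bonds have to change? On the left, H1 is bonded to C1, and O3 carries an unpaired electron and no hydrogen. On the right, the former H1 is bonded to O3, and C1 carries one hydrogen and the unpaired electron. So C1-H1 breaks and H1-O3 forms. The reaction is a hydrogen atom transfer to the phthalimide N-oxyl radical.

What sits around the reacting atoms? In the substrate, C1 is bonded to C9 of the phenyl ring and to an oxygen atom. That oxygen is joined to a carbonyl group, and the carbonyl group is joined to a nitrogen atom of the substrate's other ring. In the phthalimide oxyl, O3 is bonded to N4, and N4 stands between two carbonyl groups. Two neighbouring bonds therefore deserve a look: C1-C9 on one side and N4-O3 on the other.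

How long are the two reacting bonds at the transition state? The computed structure shows an H1-O3 separation of 1.21 Å and C1-H1 at 1.35 Å in the transition structure. For comparison, the calculation finds C1-H1 at 1.09 Å in the path's first minimum, and on the opposite side of the step it has an H1-O3 distance of 0.98 Å at the product end.

What do the neighbouring bonds look like across the three structures? Next to C1, the computed geometries give C1-C9 at 1.50 Å at the reactant end of the path, C1-C9 measuring 1.47 Å at the saddle and C1-C9 measuring 1.40 Å in the path's last minimum. Next to O3, they give N4-O3 at 1.25 Å in the path's first minimum, N4-O3 measuring 1.32 Å at the saddle and N4-O3 measuring 1.36 Å at the end of the path.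

That leaves the energies. Here, gas-phase electronic energy is meant, measured from the two partners' complex. The source of coordinates and energies is OrbMol v2, which is a neural network potential. The potential aims to copy ωB97M-V with def2-TZVPD. The electronic energies were corrected by a small network taught on similar steps at the potential's target DFT level. For this step, the calculation arrives at a barrier of 28.5 kcal/mol. The start is one located arrangement of the partners, in one conformer, which need not be the lowest.

Where do the products lie? The step as drawn has an energy of reaction of 4.5 kcal/mol between the path's two minima, with the products together as one complex. Zero-point energy is left out of the electronic energies, while a hydrogen moves in this step. A hydrogen bond that is not drawn joins the former H1 to a carbonyl oxygen (three bonds from C1) at the end.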